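At the reactant end of the path, before any bond has started to change, the atoms stand as on the left of this reaction: `C/[N+:1]([CH2-:8])=[CH:3]/C#N.C1CC1[C:5]#[CH:6]>>C[N:1]1[CH2:8][CH:6]=[C:5](C2CC2)[C@H:3]1C#N`. As drawn, from left to right, this step is a 1,3-dipolar cycloaddition of an azomethine ylide to an alkyne. The ylide is `C/[N+:1]([CH2-:8])=[CH:3]/C#N`. Its reacting unit has three atoms in a row: C8, N1 and C3. As drawn, N1 carries a formal positive charge and C8, a methylene end with two hydrogens, carries a formal negative charge. N1 is doubly bonded to C3 and also bears a methyl group, which takes no part in the changes listed for this step. C3 bears one hydrogen and a cyano group, so one end of the unit is substituted and the other end has only hydrogens on it. The alkyne is `C1CC1[C:5]#[CH:6]`. Its reacting unit has two atoms, C5 and C6, joined by a triple bond. C5 bears a cyclopropyl group, a three-membered carbon ring attached through one of its ring carbons, and C6 is the terminal carbon with one hydrogen.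

Two bonds form in this step, and none breaks. The new bond C3-C5 joins the cyano-bearing carbon of the ylide to the cyclopropyl-bearing carbon of the alkyne. The new bond C8-C6 joins the methylene end of the ylide to the terminal carbon of the alkyne. The two new bonds link both ends of the three-atom unit to the two alkyne carbons, so a ring closes. The product is `C[N:1]1[CH2:8][CH:6]=[C:5](C2CC2)[C@H:3]1C#N`, with a five-membered ring made up of N1, C8, C6, C5 and C3. As drawn it carries no formal charges. C5-C6 is a double bond in the product, and N1 is singly bonded to C3. The methyl group stays on N1, the cyano group on C3 and the cyclopropyl group on C5, so the cyano-bearing and cyclopropyl-bearing carbons are neighbours in the ring. C3 now carries four different substituents and is drawn as a stereocentre.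

Counted from the complex of the two partners, the energies are electronic, at B3LYP-D3(BJ)/def2-SVP in the gas phase; how far a bond has come is measured by the share made of its change in Wiberg bond order from end to end of the path. The barrier comes to 9.1 kcal/mol, the reaction energy to -64.9 kcal/mol. At the saddle point C3-C5 measures 2.59 Å (bond order 0.18) and C8-C6 measures 2.28 Å (bond order 0.29). At the saddle point the two forming bonds have come 23% of their way on the mean; its class, 123 steps computed alike, has a median of 21%, with eight of ten from 15% to 23%: this step lies at the upper edge of that span, within a point of its end. Of these steps the half with a reaction energy of -67.2 kcal/mol or under has its saddle points at a median of 19%, the other half at 22%: in this class the bonds have come less far at the saddle points of the more downhill steps; this step is of the less downhill half. Beside two other classes computed alike, from the most downhill on, each with its median reaction energy and the median of how far the bonds have come at its saddle points: this step's own class, 123 steps: -67.2 kcal/mol, 21%; 45 steps of the kind a 1,3-dipolar cycloaddition of an azimine to an alkene: -26.9 kcal/mol, 39%; 34 steps of the kind a [2+2] cycloreversion of a beta-lactam to an alkene and an isocyanate: +13.8 kcal/mol, 66%. On a next step of this step's class allow for 6 points to either side of the class's median: eight of ten or more of its steps lie within that; less far the more downhill that next step is.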